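The groups around the reacting atoms can be read straight from the drawing of the step, `C=[C:6]([OH:4])[N:8](N)[C:3](C)=O>>C[C:3](=O)[OH:4].C=[C:6]=[N:8]N`. By its class are meant the steps of two public data sets, computed anew, that share its pattern of bonds formed, broken and changed in order between the same elements. The reactant `C=[C:6]([OH:4])[N:8](N)[C:3](C)=O` is a single open-chain molecule, and as drawn it holds no ring. Its nitrogen N8 bears three groups: an amino group, an acetyl group attached through the carbonyl carbon C3, and an enol carbon, C6. That enol carbon C6 carries the hydroxyl oxygen O4 and a double bond to a terminal methylene group, besides its bond to N8. The carbonyl carbon C3 carries a methyl group and the carbonyl oxygen, besides its bond to N8. O4 and C3 are linked through C6 and N8, and no direct bond joins them in the reactant. Two bonds break in this step, N8-C3 and C6-O4, and one forms, C3-O4. O4 keeps its hydrogen, and the hydroxyl group thereby changes its carbon, from C6 to C3. N8-C6 rises to a double bond. At the saddle point, C3, O4, C6 and N8 form a ring of four atoms. The methyl group, the carbonyl oxygen, the methylene group and the amino group stay attached as they were in the reactant. One molecule gives two: acetic acid `C[C:3](=O)[OH:4]`, where C3 now bears the hydroxyl oxygen O4, and the ketenimine `C=[C:6]=[N:8]N`, where C6 has lost its oxygen and holds double bonds to both the methylene carbon and N8. Counted from the minimum at the reactant end of the path: electronic energies, gas phase, geometries from B3LYP-D3(BJ)/def2-SVP throughout. 73.8 kcal/mol at M06-2X/def2-TZVP, 70.3 kcal/mol at ωB97M-V/def2-TZVP: this step's barrier moves by -3.5 kcal/mol between the two. That move has a median of -3.2 kcal/mol in its class (143 steps computed alike) and runs from -3.8 kcal/mol to -2.0 kcal/mol in eight of ten: this step lies inside that span. In eight of ten or more of these steps the class's median, added to the barrier at M06-2X/def2-TZVP, gave the barrier at ωB97M-V/def2-TZVP to within 1.2 kcal/mol: on a next step of the class computed alike allow for that much. On this step itself 73.8 kcal/mol with the median added gives 70.6 kcal/mol, 0.3 kcal/mol from the 70.3 kcal/mol at ωB97M-V/def2-TZVP: within that allowance; taken as it is, the barrier at M06-2X/def2-TZVP misses that at ωB97M-V/def2-TZVP by 3.5 kcal/mol; this step is itself among the 143 steps counted.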